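Question: how does the step `CC[N:3]=[N+:9]=[N-:7].c1ccc(C[C:6]#[CH:5])nc1>>CC[n:3]1[n:9][n:7][c:6](Cc2ccccn2)[cH:5]1` run along its path, bond by bond?

Answer: at the reactant end of the path stand two partners. The azide `CC[N:3]=[N+:9]=[N-:7]` is a chain of three nitrogen atoms: N3 carries the ethyl group, N9 stands in the middle, and N7 stands at the other end. The alkyne `c1ccc(C[C:6]#[CH:5])nc1` has its triple bond between C5 and C6: C5 is the terminal carbon and bears a hydrogen, and C6 bears the methylene group. That methylene group links C6 to a pyridine ring. As drawn, from left to right, this step is a 1,3-dipolar cycloaddition of an azide to an alkyne.

Reading the labels across the arrow, two bonds form, N3-C5 and N7-C6. The product `CC[n:3]1[cH:5][c:6](Cc2ccccn2)[n:7][n:9]1` holds a five-membered ring of three nitrogen atoms and two carbon atoms. In that ring N9 stands between N3 and N7, C5 keeps its hydrogen, and C6 keeps the methylene group. The ethyl group stays on N3. N3-N9 and N9-N7, drawn double in the azide, and C5-C6, drawn triple in the alkyne, are ring bonds in the product.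

What follows is electronic energy at B3LYP-D3(BJ)/def2-SVP in the gas phase wherever nothing else is named, with each barrier counted from the complex of the two partners. Bond orders are Wiberg bond orders in the IAO basis and charges are IAO charges. The atoms to look at along the path are N3 with C5 and N7 with C6. At 4% of the stretch of the path in which the bonds change the electronic energy at B3LYP-D3(BJ)/def2-SVP in the gas phase is 13.6 kcal/mol above the complex of the two partners, with N3-C5 at 2.42 Å (bond order 0.09), N7-C6 at 2.52 Å (0.08).

On this path, where does the transition state lie? The transition state lies at 30% of the stretch of the path in which the bonds change. What height does the calculation give for that saddle point? The saddle point carries an 18.9 kcal/mol barrier in electronic energy above the complex of the two partners at B3LYP-D3(BJ)/def2-SVP in the gas phase. Beside it stands a 23.1 kcal/mol barrier in electronic energy above the complex of the two partners at ωB97M-V/def2-TZVP//B3LYP-D3(BJ)/def2-SVP in the gas phase. How far have the bond changes come there? Judged by how far the bond changes have come at the transition state, 22% on average (under 40% early, over 60% late), the transition state is early; the per cent of the stretch says where it lies on the way, which is another measure. Which of the two new bonds, N3-C5 or N7-C6, has come further at the transition state? At the transition state, N3-C5 and N7-C6 are about equally far along.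

Seen over the whole stretch, do N3-C5 and N7-C6 change together, or one after the other? Along the path N3-C5 and N7-C6 change together. The path runs in one stage. At which points of the stretch do the two bonds reach the midpoint of their change? N3-C5 reaches half of its change at 53% of the stretch of the path in which the bonds change, and N7-C6 reaches half of its change at 56% of that stretch.

Past the saddle point, N3-C5 and N7-C6 are the bonds to look at. At 98% of the stretch of the path in which the bonds change the electronic energy at B3LYP-D3(BJ)/def2-SVP in the gas phase is 50.3 kcal/mol below the complex of the two partners, with N3-C5 at 1.43 Å (bond order 1.19), N7-C6 at 1.42 Å (1.24). The path goes on beyond the point at 98% of that stretch: the energy there is still 21.4 kcal/mol above the minimum at the product end of the path. The calculation gives a reaction energy in electronic energy between the minima at the two ends of the path at B3LYP-D3(BJ)/def2-SVP in the gas phase that comes to -71.7 kcal/mol.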